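`Fc1ccc(CC[S@@H+:7][SiH2-:4])cc1>>Fc1ccc(CC[S:7][SiH3:4])cc1`

`C1CCC(CC[S@@H+:7][SiH2-:4])C1>>C1CCC(CC[S:7][SiH3:4])C1`

As drawn, from left to right, either reaction is a shift of a hydrogen from sulfur to silicon in the Lewis adduct of a silylene with a single thiol molecule, the second half of the insertion into the S-H bond, computed in the gas phase.

Both reactions share one reacting core: a sulfur atom, S7, carries a hydrogen, H7, a silicon atom, Si4, and a chain of two methylene groups. As drawn, S7 bears a formal positive charge and Si4 a formal negative charge, and Si4 holds two further hydrogens of its own. In the 4-fluorophenyl member and in the cyclopentyl member alike, the Si4-H7 bond forms and the S7-H7 bond breaks, so H7 passes from S7 to Si4. Neither formal charge remains on the product side. The one group that differs stands at the other end of the chain. In the 4-fluorophenyl member it is a benzene ring with a fluorine atom para to the chain; in the cyclopentyl member it is a saturated ring of five carbons. The methylene carbon that bears this group is not bonded to S7, and one methylene carbon lies between them. The group therefore sits further off, neither on an atom that gains or loses a bond nor next to one. Each product is a neutral sulfide: S7 links the chain to a silyl group, in which Si4 carries three hydrogens, the former H7 among them.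

Two barriers that lie 1.0 kcal/mol or less apart count as too close to call; the kind of energy and the level stay the same throughout: electronic energy, at B3LYP-D3(BJ)/def2-SVP; the geometries come from the gas phase for both media; for either member a barrier is the height above the reactant at its lowest located minimum. For the 4-fluorophenyl member the barrier in the gas phase is 17.5 kcal/mol, for the cyclopentyl member it is 15.4 kcal/mol; between the two lies a gap of 2.1 kcal/mol, the cyclopentyl member being the lower. The barriers in a conductor-like polarizable continuum model of toluene are 19.2 kcal/mol for the 4-fluorophenyl member and 18.1 kcal/mol for the cyclopentyl member; between the two lies a gap of 1.1 kcal/mol, the cyclopentyl member being the lower. The barriers move by +1.7 kcal/mol for the 4-fluorophenyl member and by +2.7 kcal/mol for the cyclopentyl member between the gas phase and the conductor-like model of toluene; the gap, the cyclopentyl member's barrier less the 4-fluorophenyl member's, goes from -2.1 kcal/mol to -1.1 kcal/mol: a move of 1.0 kcal/mol. Among 123 counted pairs that 117 reactions of the class form, 2.1 kcal/mol is the median size of a barrier's move and 0.2 kcal/mol that of a gap's; eight of ten gaps move by 0.4 kcal/mol or less; the order that is called in the gas phase, in 50 pairs, stands in the conductor-like model of toluene in 43, is turned round in none and is too close to call in 7; this pair is among those counted. As for a further pair of this class, carry the gap over from the gas phase to the conductor-like model of toluene unchanged and allow 0.4 kcal/mol, which covers eight cases of ten; a barrier by itself moves by 2.1 kcal/mol in the median, at least twice as far as a gap (0.2 kcal/mol); the 0.4 kcal/mol comes from the spread of the gaps' moves and says nothing of the error of the continuum model. For this pair the gap's move is 1.0 kcal/mol: beyond the 0.4 kcal/mol that covers eight cases of ten; and the order stands: the lower barrier is the cyclopentyl member's in the gas phase and in the conductor-like model of toluene.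

How often such an estimate holds was counted on some computed cases of the class; for further cases it may hold less often.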